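The reaction reads `CC(=O)[C:9]([C:1](C)=[O:2])=[C:6]=[O:7].C[C:4]#[C:10]C>>CC(=O)[c:9]1[c:1](C)[o:2][c:4](C)[c:10](C)[c:6]1=[O:7]`. On the left, C9 carries two acetyl groups and is doubly bonded to C6, which in turn is doubly bonded to O7. One of the two acetyl groups is labelled: C1 is its carbonyl carbon, with a methyl group on it, and O2 is its carbonyl oxygen. The alkyne carbons C4 and C10 are joined by a triple bond, and each bears a single methyl group.

As drawn, from left to right, this step is a [4+2] cycloaddition of an alpha-oxoketene with an alkyne to a 4H-pyran-4-one. The product is a six-membered ring that holds one oxygen atom. The chain O2, C1, C9, C6 of the left-hand molecule meets the pair C4, C10 in it, and O7 stays on C6 as a carbonyl oxygen. Two bonds form, O2-C4 and C6-C10, and no drawn bond breaks. In the ring as drawn, O2-C1 drops to a single bond, C9-C6 drops to a single bond, C4-C10 drops to a double bond, and C1-C9 rises to a double bond. The drawing leaves two matters open: the place of the transition state on the path, and the order in which the two new bonds change.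

Two conventions apply. Barriers are counted from the complex of the two partners; unless something else is named they are given in electronic energy, in the gas phase, at B3LYP-D3(BJ)/def2-SVP. The bond orders are of Wiberg's kind, in the IAO basis.

The atoms to watch are O2 and C4 on one side, C6 and C10 on the other. In the calculation, 1% into the stretch of the path in which the bonds change, the electronic energy at B3LYP-D3(BJ)/def2-SVP in the gas phase stands at 14.1 kcal/mol above the complex of the two partners; O2-C4 is 2.59 Å long (bond order 0.02), C6-C10 is 2.45 Å long (0.10).

Where does the transition state lie? The transition state lies at 34% of the stretch of the path in which the bonds change. The saddle point there carries a 21.3 kcal/mol barrier in electronic energy above the complex of the two partners at B3LYP-D3(BJ)/def2-SVP in the gas phase. Beside it stands a 26.3 kcal/mol barrier in electronic energy above the complex of the two partners at ωB97M-V/def2-TZVP//B3LYP-D3(BJ)/def2-SVP in the gas phase.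

How far have the two forming bonds gone at that saddle point? The two forming bonds have made 26% of their change in bond order at the transition state, on average: by that measure (under 40% early, over 60% late) it is early; where it lies on the way, in per cent of the stretch, is another measure.

Do the two bonds change together or one after the other? Along the path C6-C10 changes before O2-C4. In figures, C6-C10 reaches half of its change at 38% of the stretch of the path in which the bonds change, and O2-C4 reaches half of its change at 66% of that stretch. Along the path the bonds change in one stage.

Which of the two has come further at the transition state? At the transition state, O2-C4 is less advanced than C6-C10. The lengths to read at the saddle point are those of O2-C4 and C6-C10. 34% into the stretch of the path in which the bonds change, the electronic energy at B3LYP-D3(BJ)/def2-SVP in the gas phase stands at 21.3 kcal/mol above the complex of the two partners; O2-C4 is 2.37 Å long (bond order 0.10), C6-C10 is 1.90 Å long (0.45). At 34% of that stretch the path is not yet at its end: the energy there lies 72.6 kcal/mol above the minimum at the product end of the path. The calculation gives a -51.3 kcal/mol reaction energy in electronic energy between the minima at the two ends of the path at B3LYP-D3(BJ)/def2-SVP in the gas phase.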